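`COC(OC)[C:9]([C-:4](C(F)(F)F)[N+:8](C)=[CH2:6])=[O:1]`

A trifluoromethyl group sits on C4 in the step `COC(OC)[C:9]([C-:4](C(F)(F)F)[N+:8](C)=[CH2:6])=[O:1]>>COC(OC)[C:9]1=[C:4](C(F)(F)F)[N:8](C)[CH2:6][O:1]1`, and C4 also bears the formal negative charge of the reactant. Next to C4 stands N8, which carries a methyl group and the formal positive charge, and N8 is double-bonded to the methylene end C6. On the other side of C4 stands C9, a carbonyl carbon that bears a dimethoxymethyl group and is double-bonded to O1. The chain from O1 to C6 therefore runs through C9, C4 and N8. The step drawn here, read from left to right, is a ring closure of an acyl azomethine ylide to a 4-oxazoline. C6-O1 is the new bond, and it closes a ring of C9, C4, N8, C6 and O1. The drawn product holds a five-membered ring with one oxygen and one nitrogen. In that product, C4-C9 rises to a double bond, N8-C6 drops to a single bond and C9-O1 drops to a single bond. The trifluoromethyl and dimethoxymethyl groups stay outside the ring, on C4 and C9.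

This drawing leaves several matters open. How close do the two ends of the new bond come at the transition state? How far have the neighbouring bonds moved there? Do the bonds change in one sweep, or does an intermediate interrupt the path? Does charge shift at the two ends of the new bond? How high is the barrier, and where does the step end?

For the distance, the calculation finds C6-O1 at 2.03 Å at the transition state, set against C6-O1 at 1.45 Å at the product end of the path. For the electronic changes, the bond orders are of Wiberg's kind, in the IAO basis and the charges are IAO charges, at B3LYP-D3(BJ)/def2-SVP. C6-O1 has covered 34% of the way to its product bond order at the transition state. The neighbouring ring bonds show C4-C9 with a bond order of 1.43, N8-C6 with a bond order of 1.44 and C9-O1 with a bond order of 1.43. This is an early transition state, and along the path the bonds change in one stage. The carbon end of the new bond has a charge of -0.18 e on C6 at the reactant end of the path, against a charge of -0.02 e on C6 at the transition state. The oxygen end has a charge of -0.47 e on O1 at the reactant end of the path, against a charge of -0.44 e on O1 at the transition state.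

The energies remain. Here the level is M06-2X/def2-TZVP//B3LYP-D3(BJ)/def2-SVP in the gas phase, energies are told in electronic energy and a barrier is measured from the minimum at the reactant end of the path, save where something else is named. The climb to the saddle point comes out as a 5.6 kcal/mol barrier in electronic energy above the minimum at the reactant end of the path at M06-2X/def2-TZVP//B3LYP-D3(BJ)/def2-SVP in the gas phase. The ring closure ends with a reaction energy that comes to -13.2 kcal/mol in electronic energy between the minima at the two ends of the path at M06-2X/def2-TZVP//B3LYP-D3(BJ)/def2-SVP in the gas phase.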